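`C[Si-:7](C)[S@@H+:3]CCc1cc(F)cc(F)c1>>C[SiH:7](C)[S:3]CCc1cc(F)cc(F)c1`

`C[Si-:7](C)[S@@H+:3]CCc1ccccc1F>>C[SiH:7](C)[S:3]CCc1ccccc1F`

Read from left to right, both reactions drawn here are of one class: each is a shift of a hydrogen from sulfur to silicon in the Lewis adduct of a silylene with a single thiol molecule, the second half of the insertion into the S-H bond, computed in the gas phase.

Notes to self. The single change between the two structures is the fluorine substitution on the phenyl ring. The 3,5-difluorophenyl member carries two fluorines, both meta to the chain; the 2-fluorophenyl member carries one fluorine, on the ring carbon right next to the chain. Everything else in the two drawings is identical.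

In each reactant Si7 bears two methyl groups and a formal negative charge, and it is bonded to S3, which bears a formal positive charge, H3 and a two-carbon chain ending in the ring.

In both members Si7-H3 forms and S3-H3 breaks in the same step: H3 passes from S3 to Si7.

Two methylene carbons separate S3 from the ring. The changed group therefore sits on no atom that gains or loses a bond, and next to none of them; it lies out on the ring, beyond the chain.

Each product is a neutral molecule: Si7 bears two methyl groups, the former H3 and S3, and S3 bears Si7 and the chain, with the ring and its fluorines as in the reactant.

One set of geometries, from B3LYP-D3(BJ)/def2-SVP, serves both kinds of energy, and the harmonic frequencies come from there too; every barrier below is computed at B3LYP-D3(BJ)/def2-SVP in the gas phase; either member's barrier starts from the reactant at its lowest located minimum; a gap is called only where it is larger than 1.0 kcal/mol; for the free energies every molecule counts as an ideal gas at 1 atm and 298.15 K.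

The 3,5-difluorophenyl member's barrier stands at 8.4 kcal/mol and the 2-fluorophenyl member's at 11.0 kcal/mol in electronic energy, a gap of 2.6 kcal/mol with the 3,5-difluorophenyl member as the lower.

In free energy one finds a barrier of 7.2 kcal/mol for the 3,5-difluorophenyl member and of 9.3 kcal/mol for the 2-fluorophenyl member; the gap is 2.1 kcal/mol, and the lower barrier is the 3,5-difluorophenyl member's.

From electronic energy to free energy the 3,5-difluorophenyl member's barrier moves by -1.2 kcal/mol and the 2-fluorophenyl member's by -1.7 kcal/mol; taken as the 2-fluorophenyl member's barrier less the 3,5-difluorophenyl member's, the gap is +2.6 kcal/mol in electronic energy and +2.1 kcal/mol in free energy, a move of 0.5 kcal/mol.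

Among 123 counted pairs that 117 reactions of the class form, the same change of the kind of energy moves a barrier by 2.3 kcal/mol in the median and a pair's gap by 0.4 kcal/mol, sizes without sign; eight of ten gaps move by 0.9 kcal/mol or less; of the 50 pairs whose gap is called in electronic energy, the order in free energy is the same in 41, the reverse in none and too close to call in 9; this pair is among those counted.

If a further pair of this class is in question, what the gap is in electronic energy serves as the estimate in free energy, and eight of ten stay within 0.9 kcal/mol of that; a single barrier is another matter: its median move, 2.3 kcal/mol, is at least twice the gap's, 0.4 kcal/mol; these numbers leave aside how near the harmonic treatment comes to the truth.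

With 0.5 kcal/mol, the move of this pair's gap lies within the allowance of 0.9 kcal/mol; the 3,5-difluorophenyl member has the lower barrier in electronic energy and in free energy alike: the order holds.

How often such an estimate holds was counted on some computed cases of the class; for further cases it may hold less often.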